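`COC(=O)[C:5]#[N+:2][N-:1]C.C/[CH:4]=[CH:3]\OC(F)(F)F`

The ring to keep in view is the ring of five reacting atoms at the saddle point, C5, N2, N1, C3 and C4, in this step: `COC(=O)[C:5]#[N+:2][N-:1]C.C/[CH:4]=[CH:3]\OC(F)(F)F>>COC(=O)[C:5]1=[N:2][N:1](C)[C@H:3](OC(F)(F)F)[C@@H:4]1C`. On the left, C5 carries the ester group and is joined to N2, and N1 carries a methyl group. In the other molecule, C3 carries the trifluoromethoxy group and C4 a methyl group. Two bonds form, C5-C4 and N1-C3. C4-C3 drops to a single bond, and C5-N2 is drawn triple on the left and double on the right. The drawn product holds a five-membered ring. The step drawn here, read from left to right, is a 1,3-dipolar cycloaddition of a nitrile imine to an alkene.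

What has to be known before any energy can mean something? Where the structures come from, to begin with: the saddle point and the minima on both sides were optimised at B3LYP-D3(BJ)/def2-SVP, and every other level here is a single point on those structures. Three questions stay open. How high is the saddle point? Does the starting point of the count matter? And how much does the height change from level to level? What follows is electronic energy at B3LYP-D3(BJ)/def2-SVP in the gas phase, with each barrier counted from the separated molecules, wherever nothing else is named.

For the height, the calculation places the saddle point at a barrier of 1.2 kcal/mol at B3LYP-D3(BJ)/def2-SVP in the gas phase, in electronic energy, above the separated molecules. The whole step comes with a reaction energy of -71.7 kcal/mol at B3LYP-D3(BJ)/def2-SVP in the gas phase, in electronic energy, between the separate, relaxed molecules of the two sides. A second count stands beside the first, with a barrier of 8.9 kcal/mol at B3LYP-D3(BJ)/def2-SVP in the gas phase, in electronic energy, above the complex of the two partners. Counted from the complex of the two partners the barrier in electronic energy at B3LYP-D3(BJ)/def2-SVP in the gas phase is 7.7 kcal/mol higher than counted from the separated molecules. One caution: in a basis of this size each partner borrows the other's basis functions once the two are close, which lowers the complex and the transition state by a few kcal/mol against the separated molecules (basis-set superposition).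

What does another level make of these structures? The single points at PBE0-D3(BJ)/def2-TZVP come next. They give the step a barrier of 5.9 kcal/mol at PBE0-D3(BJ)/def2-TZVP//B3LYP-D3(BJ)/def2-SVP in the gas phase, in electronic energy, above the separated molecules. For the whole step they give a reaction energy of -72.8 kcal/mol at PBE0-D3(BJ)/def2-TZVP//B3LYP-D3(BJ)/def2-SVP in the gas phase, in electronic energy, between the separate, relaxed molecules of the two sides. How large is the shift, and in which direction? From B3LYP-D3(BJ)/def2-SVP to PBE0-D3(BJ)/def2-TZVP//B3LYP-D3(BJ)/def2-SVP the barrier, counted from the separated molecules, rises by 4.7 kcal/mol; both barriers are in electronic energy in the gas phase.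

A third level remains, ωB97X-D/6-311+G(d,p). The saddle point stands there at a barrier of 7.3 kcal/mol at ωB97X-D/6-311+G(d,p)//B3LYP-D3(BJ)/def2-SVP in the gas phase, in electronic energy, above the separated molecules. The whole step carries a reaction energy of -75.4 kcal/mol at ωB97X-D/6-311+G(d,p)//B3LYP-D3(BJ)/def2-SVP in the gas phase, in electronic energy, between the separate, relaxed molecules of the two sides. The same question applies to this level as well. From B3LYP-D3(BJ)/def2-SVP to ωB97X-D/6-311+G(d,p)//B3LYP-D3(BJ)/def2-SVP the barrier, counted from the separated molecules, rises by 6.1 kcal/mol; both barriers are in electronic energy in the gas phase.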